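`C=C(C1OCCO1)/[CH:2]=[CH:6]\[CH:7]=[CH:4]/[CH3:3]`

How high is the barrier for moving H3 from the methyl carbon to C2 in this chain, and how do the bonds change on the way?

Start with what sits around the reacting atoms. C3 is a methyl carbon at one end of the chain, it holds H3, and its only carbon neighbour is C4. C2 stands at the other end of the chain and carries one hydrogen. Its neighbour outside the chain is a carbon bearing a methylene end and a ring. That ring has five members, two of them oxygen. The step as drawn is `C=C(C1OCCO1)/[CH:2]=[CH:6]\[CH:7]=[CH:4]/[CH3:3]>>C=C(C1OCCO1)[CH2:2]/[CH:6]=[CH:7]\[CH:4]=[CH2:3]`. From C2 to C3 the chain runs through C6, C7 and C4. H3-C2 forms and H3-C3 breaks. C6-C2 drops to a single bond and C4-C7 drops to a single bond. C7-C6 rises to a double bond and C3-C4 rises to a double bond. As drawn, from left to right, this step is a [1,5]-sigmatropic hydrogen shift.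

Here is what one would expect from these structures. The forecaster assumed a single saddle with no intermediate, and it concluded that the path would run in one stage. The forecaster expected a barrier above that of a bare chain, since conjugation of the methylene end with the chain would be lost and the groups beside C2 would stand in the way of the arriving hydrogen. The forecaster reasoned that H3-C3 should lengthen and weaken before the contact to C2 could tighten into a bond. It concluded that H3-C3 would change earlier than H3-C2. The forecaster judged that a step only moderately uphill, with H3 roughly midway between the two carbons, should have a central transition state.

Now to the calculation. For everything that comes next, energies are given in electronic energy at B3LYP-D3(BJ)/def2-SVP in the gas phase and a barrier is counted from the minimum at the reactant end of the path, unless something else is named. Charges are IAO charges and bond orders are Wiberg bond orders in the IAO basis.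

How many stages does the path have? The blind forecast that the path would run in one stage holds: the path has a single stage.

Watch H3-C3 and H3-C2 on the climb. 25% of the way along the stretch of the path in which the bonds change, the electronic energy at B3LYP-D3(BJ)/def2-SVP in the gas phase lies 23.9 kcal/mol above the minimum at the reactant end of the path; H3-C2 measures 1.86 Å (bond order 0.10), H3-C3 measures 1.13 Å (0.83).

Where does the transition state lie? The transition state is reached at 52% of the stretch of the path in which the bonds change. In terms of bond order, the blind forecast that the transition state would be central holds: at the transition state the two forming and breaking bonds stand, on average, at 49% of their change in bond order; under 40% counts as early and over 60% as late, so it is central; the per cent of the stretch measures something else, the place on the way.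

How high does that saddle point stand? The calculation gives a barrier of 37.7 kcal/mol at ωB97M-V/def2-TZVP//B3LYP-D3(BJ)/def2-SVP in the gas phase, in electronic energy, above the minimum at the reactant end of the path. Beside it stands a barrier of 34.7 kcal/mol at B3LYP-D3(BJ)/def2-SVP in the gas phase, in electronic energy, above the minimum at the reactant end of the path. The blind forecast of 37.0 kcal/mol for the barrier in electronic energy above the minimum at the reactant end of the path at B3LYP-D3(BJ)/def2-SVP in the gas phase turned out 2.3 kcal/mol too high.

Do H3-C3 and H3-C2 change together or one after the other? The blind forecast that H3-C3 would change before H3-C2 along the path does not hold: along the path H3-C3 and H3-C2 change together. H3-C3 reaches half of its change at 51% of the stretch of the path in which the bonds change, and H3-C2 reaches half of its change at 53% of that stretch. H3-C3 and H3-C2 are about equally far along at the transition state.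

Turn then to H3-C2 and H3-C3 on the other side of the saddle point. 96% of the way along the stretch of the path in which the bonds change, the electronic energy at B3LYP-D3(BJ)/def2-SVP in the gas phase lies 16.1 kcal/mol above the minimum at the reactant end of the path; H3-C2 measures 1.11 Å (bond order 0.86), H3-C3 measures 2.01 Å (0.05).

The point at 96% of that stretch is not the path's end: its energy stands 12.8 kcal/mol above the minimum at the product end of the path. The whole step comes with a reaction energy of 3.3 kcal/mol at B3LYP-D3(BJ)/def2-SVP in the gas phase, in electronic energy, between the minima at the two ends of the path.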